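How high is the barrier to the single new bond in this step? The step as drawn is `C1C(c2n3nc4cc[c:5]c(c4c3[nH]c(=O)c2)N(C[CH:6]=[CH2:1])C(NC(C)(C)C)=O)CCNC1>>[C@H:6]1(CN(c2[c:5]1ccc1c2c2[nH]c(cc(n2n1)C1CCNCC1)=O)C(NC(C)(C)C)=O)[CH2:1]`.

Start with the reactant. C5 is a ring carbon of the fused heterocycle; it bears no hydrogen and carries the radical. Its neighbour in that ring holds a nitrogen atom, and this nitrogen bears two groups: a urea carbonyl, capped by a tert-butylamino group, and an allyl group. Within the allyl group, C6 is the inner alkene carbon and C1 the terminal one. One bond forms, C6-C5, and C1-C6 becomes single. In the product, C1 is a methylene radical carbon attached to C6. The piperidine ring and the tert-butyl group are drawn unchanged on both sides of the arrow.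

The change drawn is a closure of a five-membered ring by an aryl radical at an allyl group.

Two questions concern the geometry. How far apart are C5 and C6 at the transition state, and how long is C1-C6 there? The reactant has C1-C6 of length 1.32 Å in the path's first minimum. The transition state shows C6-C5 measuring 2.32 Å at the transition state, beside C1-C6 measuring 1.35 Å in the transition state. The product has a C6-C5 separation of 1.52 Å at the path's product end, beside C1-C6 at 1.49 Å at the product end.

Now the energies. Here, counting starts at the path's first minimum, with gas-phase free energy (low modes treated after Grimme, at 298 K and 1 atm). Behind both energies and geometries stands OrbMol v2, a neural network potential.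

The closure of the new ring carries a barrier of 5.0 kcal/mol. Where does the step finish in energy? The calculation assigns it a -31.6 kcal/mol reaction energy, from start to end of the path. The barrier belongs to one starting conformer. The potential approximates ωB97M-V with def2-TZVPD.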